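Start with what the drawing holds: `Fc1ccc([N:2]=[N+:1]=[N-:8])cc1.COB(OC)[CH:9]=[CH2:7]>>COB(OC)[C@@H:9]1[N:2](c2ccc(F)cc2)[N:1]=[N:8][CH2:7]1`. C9 carries the dimethoxyboryl group and C7 is a bare methylene end. N2 carries the fluorophenyl ring, N1 is the middle atom of the azide and N8 is its free end. The new bonds are N2-C9 and N8-C7, so a five-membered ring closes. C9-C7 drops to a single bond, and so does N2-N1. As drawn, from left to right, this step is a 1,3-dipolar cycloaddition of an azide to an alkene.

What has to be known next? First, how high is the pass? The forecaster judged aryl azides to be moderately reactive dipoles. One would expect the fluorine to change little. The forecaster reasoned that the dimethoxyboryl group should lower the pi-star level of the alkene and polarise it. The forecaster thought that the empty p orbital on boron could ease negative charge at C9. It expected the alkene to remain less activated than one bearing carbonyl groups. Second, what does the step release? The forecaster argued that two new sigma bonds should outweigh the lost pi bond and the cumulated azide. It expected the lost conjugation at the aryl ring and at boron to cost a little.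

Before any number, which barrier is meant? For what follows, energies are given in electronic energy at ωB97M-V/def2-TZVP//B3LYP-D3(BJ)/def2-SVP in the gas phase and a barrier is counted from the separated molecules, unless something else is named. The step has a barrier that comes to 16.3 kcal/mol above the separated molecules, in electronic energy at ωB97M-V/def2-TZVP//B3LYP-D3(BJ)/def2-SVP in the gas phase. As to this height, the blind forecast of 18.0 kcal/mol for the barrier in electronic energy above the separated molecules at ωB97M-V/def2-TZVP//B3LYP-D3(BJ)/def2-SVP in the gas phase turned out 1.7 kcal/mol too high, which counts as a hit.

Is a bare electronic energy enough? Vibrations at their zero point come first, and with them the step shows a barrier that comes to 17.6 kcal/mol above the separated molecules, in electronic energy with zero-point energy at ωB97M-V/def2-TZVP//B3LYP-D3(BJ)/def2-SVP in the gas phase. The enthalpy of activation is the heat content of the saddle point minus that of the starting molecules, with thermal motion included. Its value here is a barrier that comes to 16.9 kcal/mol above the separated molecules, in enthalpy at ωB97M-V/def2-TZVP//B3LYP-D3(BJ)/def2-SVP in the gas phase. What about free energy? The calculation brings a barrier that comes to 31.4 kcal/mol above the separated molecules, in free energy (harmonic, 1 atm) at ωB97M-V/def2-TZVP//B3LYP-D3(BJ)/def2-SVP in the gas phase. The treatment of low modes is a further choice, and it yields a barrier that comes to 32.2 kcal/mol above the separated molecules, in free energy (low modes after Grimme, 1 atm) at ωB97M-V/def2-TZVP//B3LYP-D3(BJ)/def2-SVP in the gas phase. The standard state is a choice too, and the harmonic route then leads to a barrier that comes to 29.5 kcal/mol above the separated molecules, in free energy (harmonic, 1 M) at ωB97M-V/def2-TZVP//B3LYP-D3(BJ)/def2-SVP in the gas phase. The route through treated low modes leads to a barrier that comes to 30.3 kcal/mol above the separated molecules, in free energy (low modes after Grimme, 1 M) at ωB97M-V/def2-TZVP//B3LYP-D3(BJ)/def2-SVP in the gas phase.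

Does the count have to start at the separated molecules? The other start is the complex that the partners form at the reactant end of the path. There the step shows a barrier that comes to 21.3 kcal/mol above the complex of the two partners, in electronic energy at ωB97M-V/def2-TZVP//B3LYP-D3(BJ)/def2-SVP in the gas phase. How far apart do the two zeros lie? Counted from the complex of the two partners the barrier in electronic energy at B3LYP-D3(BJ)/def2-SVP in the gas phase is 8.0 kcal/mol higher than counted from the separated molecules. One caution: in a basis of this size each partner borrows the other's basis functions once the two are close, which lowers the complex and the transition state by a few kcal/mol against the separated molecules (basis-set superposition).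

Where does the step lead? The path closes with a -25.4 kcal/mol reaction energy between the minima at the two ends of the path, in electronic energy at ωB97M-V/def2-TZVP//B3LYP-D3(BJ)/def2-SVP in the gas phase. The same ends show a -21.2 kcal/mol reaction energy between the minima at the two ends of the path, in electronic energy at B3LYP-D3(BJ)/def2-SVP in the gas phase. The separate molecules show a -30.4 kcal/mol reaction energy between the separate, relaxed molecules of the two sides, in electronic energy at ωB97M-V/def2-TZVP//B3LYP-D3(BJ)/def2-SVP in the gas phase. The blind forecast of -31.0 kcal/mol for the reaction energy in electronic energy between the separate, relaxed molecules of the two sides at ωB97M-V/def2-TZVP//B3LYP-D3(BJ)/def2-SVP in the gas phase turned out 0.6 kcal/mol too low, which counts as a hit.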